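`C[SiH:4](C)[C@@H:5]1[CH:7]=[CH:3][CH:1]=[C:9]1C(F)(F)F`

Attention goes straight to the dimethylsilyl group on the saturated ring carbon C5 in `C[SiH:4](C)[C@@H:5]1[CH:7]=[CH:3][CH:1]=[C:9]1C(F)(F)F>>C[SiH:4](C)[C@H:7]1[CH:5]=[C:9](C(F)(F)F)[CH:1]=[CH:3]1`. The forecaster reasoned that this silicon would walk from C5 to the neighbouring C7 while the double bonds of the ring shifted by one position. As drawn, from left to right, this step is a [1,5]-sigmatropic shift of a silyl group around a cyclopentadiene ring. The ring is five-membered. Si4 is bonded to C5 in the reactant and to C7 in the product. C5-C9 and C3-C1 rise to double bonds, while C7-C3 and C1-C9 drop to single bonds. The trifluoromethyl group stays on C9, which stands next to C5 in the reactant.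

The forecaster pictured a three-centre arrangement of Si4, C5 and C7 at the transition state. A large, polarizable silicon should accommodate a partly bonded bridge above the ring edge, and the carbon framework should carry some negative charge that a cation-like silicon would stabilize. This should make the walk easier than a hydrogen or alkyl walk. The trifluoromethyl group on C9 should stabilize that anionic character, and it should lower the barrier a little rather than raise it. The forecaster judged reactant and product nearly equal in energy. With that balance and a symmetric bridge, the transition state should be central, and the two silicon-carbon bonds should stretch to about the same length. The forecaster concluded with a figure for the barrier and a figure for each of these two lengths.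

The calculation locates a saddle point with a single imaginary frequency of 301i cm-1, and the path has a single stage. Take Si4-C5, the bond that breaks. The path opens with Si4-C5 at 1.94 Å at the reactant end of the path. The saddle point has Si4-C5 at 2.22 Å at the transition state; the forecast of 2.25 Å for Si4-C5 was 0.03 Å too long, which counts as a hit. The new bond to C7 closes the path as Si4-C7 at 1.95 Å at the product end of the path. Back at the saddle point stands Si4-C7 at 2.20 Å at the transition state; the forecast of 2.25 Å for Si4-C7 was 0.05 Å too long, which counts as a hit. Si4-C7 at the transition state, 2.20 Å, and Si4-C5, 2.22 Å, are about the same.

The bond orders are of Wiberg's kind, in the IAO basis and the charges are IAO charges, at B3LYP-D3(BJ)/def2-SVP. The two silicon contacts at the saddle point carry a bond order of 0.40 for Si4-C7 at the transition state and a bond order of 0.36 for Si4-C5. Around the ring stand a bond order of 1.33 for C5-C9 and a bond order of 1.47 for C3-C1. Two other ring bonds show a bond order of 1.33 for C7-C3 and a bond order of 1.38 for C1-C9. How far along the path do the silicon contacts stand? Si4-C7 has covered 51% of the way to its product bond order, and Si4-C5 has covered 55% of the way to its product bond order. On average the two forming and breaking bonds stand at 53% of their change in bond order. The blind forecast that the transition state would be central holds: the saddle point is central. At the transition state, Si4-C5 and Si4-C7 are about equally far along, and along the path Si4-C5 and Si4-C7 change together. Within the reaction coordinate, of the stretching of the two forming and breaking bonds in the imaginary mode, Si4-C7 makes up 46%.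

What remains is the height of the climb. Barriers are counted from the reactant at its lowest located minimum; unless something else is named they are given in electronic energy, in the gas phase, at ωB97M-V/def2-TZVP//B3LYP-D3(BJ)/def2-SVP. On the geometries optimised at B3LYP-D3(BJ)/def2-SVP, the saddle point's and those of the minima on both sides, the barrier in electronic energy above the reactant at its lowest located minimum in the gas phase comes to 14.2 kcal/mol at B3LYP-D3(BJ)/def2-SVP, 14.4 kcal/mol at B3LYP-D3(BJ)/6-31G(d), 11.9 kcal/mol at PBE0-D3(BJ)/def2-SVP, 14.3 kcal/mol at ωB97X-D/6-311+G(d,p) and 12.5 kcal/mol at ωB97M-V/def2-TZVP. The blind forecast of 15.0 kcal/mol for the barrier in electronic energy above the reactant at its lowest located minimum at ωB97M-V/def2-TZVP//B3LYP-D3(BJ)/def2-SVP in the gas phase was 2.5 kcal/mol too high.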